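A: The bonds to make and break stand in `CN(C)C(=O)[C@@H:5]([CH3:2])[N+:1](C)(C)[O-:4]>>CN(C)C(=O)[CH:5]=[CH2:2].C[N:1](C)[OH:4]`: H2-O4 forms, H2-C2 breaks, C5-N1 breaks, and C2-C5 rises to a double bond.

B: What does the reactant look like, atom by atom?

A: It is `[CH3:2][C@H:5](C(=O)N(C)C)[N+:1](C)(C)[O-:4]`. N1 carries two methyl groups, O4 and C5, and bears a formal positive charge. O4 is bonded to N1 alone and bears the formal negative charge. C5 carries N1, one hydrogen, C2 and the carbonyl carbon of the dimethylamide group.

B: And where does O4 get its hydrogen?

A: From C2, a methyl carbon with three hydrogens, of which H2 is one. Read along the chain: O4 is bonded to N1, N1 to C5, C5 to C2, and C2 to H2. The chain has four bonds, and its two ends are the atoms that become bonded to each other.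

B: What remains on the carbon side?

A: The product `[CH2:2]=[CH:5]C(=O)N(C)C`. C2 keeps two hydrogens as a methylene end, and C5 keeps its hydrogen and the dimethylamide group, so the new double bond stands next to the carbonyl group.

B: And on the nitrogen side?

A: The product `C[N:1](C)[OH:4]`. N1 keeps its two methyl groups and O4, and O4 now carries the former H2. Both formal charges of the reactant are gone, so one neutral-overall molecule with separated charges gives two molecules with none. C5 is a stereocentre as drawn in the reactant, and that stereocentre is gone in the product.

B: How high is this step?

A: Each number in a solvent rests on single points at the gas-phase geometries, in electronic energy at B3LYP-D3(BJ)/def2-SVP, and is set against the gas phase; the barrier is counted from the minimum at the reactant end of the path; up to 0.5 kcal/mol counts as about the same. For this step the calculation gives a barrier of 14.9 kcal/mol in the gas phase.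

B: The conductor-like model raises the barrier by 3.1 kcal/mol in acetonitrile and raises it by 2.0 kcal/mol in toluene.

A: SMD raises the barrier by 1.9 kcal/mol in acetonitrile and raises it by 0.9 kcal/mol in toluene.

B: For acetonitrile SMD leaves the barrier 1.2 kcal/mol below the conductor-like model's, the larger of the two gaps between the models.

A: The charges are IAO charges. The named atoms as drawn are N1, the charged nitrogen, O4, its oxygen, C5, the carbon bearing the dimethylamide group, C2, the methyl carbon, and H2, a hydrogen of that methyl group; H2-O4 forms, H2-C2 and C5-N1 break, and C2-C5 rises to a double bond.

B: At the transition state the named atoms bear 0.28 e less charge, signs aside, than at the reactant end of the path. Of every 100 steps computed alike whose named atoms bear over 0.10 e less charge, signs aside, at the transition state, acetonitrile in the conductor-like model lowers the barrier in 31, leaves it about the same in 36 and raises it in 33: this step is one of the 33 with the higher barrier; in SMD acetonitrile raises this step's barrier. B3LYP-D3(BJ)/def2-SVP puts this step's gas-phase barrier too low: on the same geometries ωB97M-V/def2-TZVP gives 26.9 kcal/mol.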